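`C[C:7]([CH3:6])=[C:9](Cl)[CH:5]=[O:2]`

Which groups sit at the reacting atoms? C7 carries two methyl groups, one of them the methyl carbon C6 with its hydrogen H6, and it is double-bonded to C9; C9 bears a chlorine atom and the formyl carbon C5, which is double-bonded to O2: `C[C:7]([CH3:6])=[C:9](Cl)[CH:5]=[O:2]>>C[C:7](=[CH2:6])/[C:9](Cl)=[CH:5]\[OH:2]`.

The step drawn here, read from left to right, is a [1,5] sigmatropic shift of hydrogen from a methyl group, cis to the carbonyl group, to the oxygen of an enone or enal, giving a dienol.

Which bonds change? H6 passes from C6 to O2: the H6-C6 bond breaks and the new H6-O2 bond forms. Along the chain between those two atoms, C6-C7 rises to a double bond, C7-C9 drops to a single bond, C9-C5 rises to a double bond, and C5-O2 drops to a single bond.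

What is new in the product? C6 is now a methylene end, and O2 is a hydroxyl oxygen on C5.

Barriers from the reactant at its lowest located minimum, in electronic energy, in the gas phase, on geometries optimised at B3LYP-D3(BJ)/def2-SVP.

At B3LYP-D3(BJ)/def2-SVP this step's barrier is 28.7 kcal/mol, at B3LYP-D3(BJ)/def2-TZVP 29.4 kcal/mol: a move by +0.7 kcal/mol.

In its class 225 steps are computed alike, median move +1.1 kcal/mol; eight of ten moves range from +0.7 kcal/mol to +1.7 kcal/mol: this step lies at the lower edge of that span.

The class's median added to the barrier at B3LYP-D3(BJ)/def2-SVP estimates the barrier at B3LYP-D3(BJ)/def2-TZVP for a next step computed alike, 0.6 kcal/mol being the allowance: in the class itself that held for eight of ten or more of the steps.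

By themselves this step's two barriers differ by 0.7 kcal/mol; the sum comes to 29.8 kcal/mol with the median, 0.4 kcal/mol away: within the allowance.

This step is one of the 225 steps counted.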